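`[CH2:8]=[CH:1][CH:6]=[CH2:4].C1CC1[CH:9]=[O:3]>>C1CC1[C@@H:9]1[CH2:8][CH:1]=[CH:6][CH2:4][O:3]1`

`O=[N+]([O-])/[CH:4]=[CH:6]/[CH:1]=[CH2:8].C1CC1[CH:9]=[O:3]>>O=[N+]([O-])[C@H:4]1[CH:6]=[CH:1][CH2:8][C@@H:9](C2CC2)[O:3]1`

One class holds both reactions shown: taken from left to right as drawn, either one is a hetero-Diels-Alder reaction of a diene with a heterodienophile.

Both the hydrogen member and the nitro member use the same aldehyde, with a cyclopropyl group on C9 and a double bond between C9 and O3, and the same four-carbon chain, C8, C1, C6 and C4, with double bonds at C8-C1 and C6-C4. The left-hand side of each reaction holds two separate molecules: that aldehyde and a diene. The right-hand side of each holds one molecule, a six-membered ring made of O3, C9, C8, C1, C6 and C4. The ring has two bonds that the left-hand side lacks: C8-C9 forms, and C4-O3 forms. C8-C1, C6-C4 and C9-O3 each drop to a single bond, and C1-C6 rises to a double bond, the one double bond in the ring. The one group changed is on C4: a hydrogen in the hydrogen member, a nitro group in the nitro member. On the left-hand side this group sits on the end carbon of the diene. On the right-hand side it sits on the ring carbon bonded to O3 and C6. On both sides it stands directly on an atom whose bonds change.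

Lower means more negative or less positive, and a lower member is named only where the two differ by more than 1.0 kcal/mol; reactants and products keep their gas-phase structures, and the solvent model is applied to these in a single-point calculation; only the medium changes; the reaction energies stay electronic and at B3LYP-D3(BJ)/def2-SVP; right-hand side less left-hand side, taken between the separate, relaxed molecules of the two sides: that is either member's reaction energy.

In the gas phase the hydrogen member shows a reaction energy of -22.6 kcal/mol, the nitro member one of -24.6 kcal/mol; the difference comes to 2.0 kcal/mol, and the lower value belongs to the nitro member.

For the reaction energy in a conductor-like polarizable continuum model of toluene the calculation returns -21.5 kcal/mol for the hydrogen member and -22.8 kcal/mol for the nitro member: a difference of 1.3 kcal/mol, and the nitro member lies lower.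

The difference, the nitro member's reaction energy less the hydrogen member's, is what a formal exchange would cost or give: the nitro member's reaction forwards together with the hydrogen member's backwards.

On going from the gas phase to the conductor-like model of toluene the reaction energy of the hydrogen member shifts by +1.1 kcal/mol, the one of the nitro member by +1.8 kcal/mol; the difference reads -2.0 kcal/mol in the gas phase and -1.3 kcal/mol in the conductor-like model of toluene and so changes by 0.7 kcal/mol.

From 470 reactions of this class 479 pairs were formed and counted: by size, reaction energies shift by 1.1 kcal/mol in the median and differences change by 0.3 kcal/mol; eight in ten differences change by no more than 0.7 kcal/mol; a lower member can be named in the gas phase in 337 pairs: in the conductor-like model of toluene the same member is lower in 324, the other in none, and the call is too close in 13; this pair is part of that count.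

On a further pair from this class, carry the difference in the gas phase over unchanged; eight times out of ten the difference in the conductor-like model of toluene lies within 0.7 kcal/mol of that; of the 337 ranked pairs the ranking survives in 324; one reaction energy alone shifts by 1.1 kcal/mol in the median, at least double the 0.3 kcal/mol of a difference; the counts compare one setting with the other and give no verdict on the continuum model.

In this pair the difference changes by 0.7 kcal/mol, within the rule's 0.7 kcal/mol; in the gas phase as in the conductor-like model of toluene, the lower reaction energy belongs to the nitro member.

How often such an estimate holds was counted on some computed cases of the class; for further cases it may hold less often.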